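The reactant `N[CH:2]([NH2:1])[C:7](=O)C[CH:3]=[O:9]` carries two amino groups on one carbon, C2. That carbon is bonded to the ketone carbon C7, and one methylene group separates C7 from the aldehyde carbon C3, which bears the oxygen O9. One of the two nitrogens, N1, holds the hydrogen H1 that moves in this step. With labels on the reacting atoms the step is `N[CH:2]([C:7](=O)C[CH:3]=[O:9])[NH2:1]>>[H]/[N:1]=[CH:2]/N.O=[C:7]1C[CH:3]1[OH:9]`. Four bonds are made or lost as drawn. C2-C7 breaks, and the chain falls into two fragments. C7-C3 forms, so a three-membered carbon ring closes in `O=[C:7]1C[CH:3]1[OH:9]`. N1-H1 breaks and O9-H1 forms, which puts a hydroxyl group on that ring. In the other fragment, `[H]/[N:1]=[CH:2]/N`, C2-N1 rises to a double bond, and in the ring product C3-O9 drops to a single bond. The reacting atoms H1, N1, C2, C7, C3 and O9 form a ring of six atoms at the transition state.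

From the structures alone, the forecaster reasoned that the nitrogen lone pairs on C2 could push C7 out with the bonding electrons. The forecaster pictured this carbon as a nucleophile that would close onto the nearby aldehyde carbon. The forecaster argued that H1 should stay on N1 until O9 has taken up negative charge from the ring closure, so that C7-C3 would change before O9-H1. The forecaster concluded that the path would therefore run in two stages over one barrier. The forecaster judged the small ring with a ketone inside it to be costly, and it reasoned that the new carbon-nitrogen double bond would be the only compensation. A late transition state and a high barrier were therefore expected.

The path itself is followed from the reactant end. For the energies, unless something else is named, an energy here is an electronic energy at B3LYP-D3(BJ)/def2-SVP in the gas phase, and a barrier is counted from the minimum at the reactant end of the path. For the bonds, the bond orders are of Wiberg's kind, in the IAO basis. The place to look in the middle of the stretch is the carbon skeleton around C7, with the hydrogen H1 beside it: at 52% of the stretch of the path in which the bonds change the electronic energy at B3LYP-D3(BJ)/def2-SVP in the gas phase is 52.9 kcal/mol above the minimum at the reactant end of the path, with C7-C3 at 1.86 Å (bond order 0.36), O9-H1 at 1.72 Å (0.09), C2-C7 at 2.25 Å (0.37), N1-H1 at 1.03 Å (0.81). Further on comes the top of the profile, and the transition state lies at 68% of the stretch of the path in which the bonds change. On its character, the blind forecast that the transition state would be late does not hold: judged by how far the bond changes have come, the transition state is central. The climb to it comes out as a 56.5 kcal/mol barrier in electronic energy above the minimum at the reactant end of the path at B3LYP-D3(BJ)/def2-SVP in the gas phase. On the same geometries a second functional gives a 64.5 kcal/mol barrier in electronic energy above the minimum at the reactant end of the path at ωB97M-V/def2-TZVP//B3LYP-D3(BJ)/def2-SVP in the gas phase. Regarding the height, the blind forecast of 48.0 kcal/mol for the barrier in electronic energy above the minimum at the reactant end of the path at B3LYP-D3(BJ)/def2-SVP in the gas phase was 8.5 kcal/mol too low.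

What remains to be seen beyond the top is where H1 stands between N1 and O9. Close to the product end of the stretch, at 99% of the stretch of the path in which the bonds change the electronic energy at B3LYP-D3(BJ)/def2-SVP in the gas phase is 41.9 kcal/mol above the minimum at the reactant end of the path, with C7-C3 at 1.53 Å (bond order 0.92), O9-H1 at 1.03 Å (0.65), C2-C7 at 2.59 Å (0.03), N1-H1 at 1.51 Å (0.23). How do the changes of the four bonds line up? For the ring closure, C7-C3 reaches half of its change at 61% of the stretch of the path in which the bonds change, whereas O9-H1 reaches half of its change at 82% of that stretch. As to the sequence, the blind forecast that C7-C3 would change before O9-H1 along the path holds: along the path C7-C3 changes before O9-H1. For the other two bonds of the skeleton and the hydrogen, along the path C2-C7 changes before N1-H1. The blind forecast that the path would run in two stages does not hold: the path has a single stage.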